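`Brc1ccc(C(c2ccc(Br)cc2)[S@H+:3][SiH2-:6])cc1`

Which bonds have to be made and broken here? Look for Si6-H3, the one to make, and S3-H3, the one to break, in this reaction: `Brc1ccc(C(c2ccc(Br)cc2)[S@H+:3][SiH2-:6])cc1>>Brc1ccc(C(c2ccc(Br)cc2)[S:3][SiH3:6])cc1`. As drawn, from left to right, this step is a shift of a hydrogen from sulfur to silicon in the Lewis adduct of a silylene with a single thiol molecule, the second half of the insertion into the S-H bond, computed in the gas phase.

Start on the left of the arrow. What is that molecule? It is a single species with two formal charges in it, plus on S3 and minus on Si6, and the drawing gives it no net charge. S3 has three neighbours: H3, Si6 and an unlabelled carbon. Si6 is bonded to S3 and to two hydrogens of its own, and those two carry no labels. What hangs on the unlabelled carbon? You find one hydrogen and two benzene rings, and each ring has a bromine para to its point of attachment.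

Now cross to the right of the arrow. What has happened at the named atoms? H3 passes from S3 to Si6: the Si6-H3 bond forms and the S3-H3 bond breaks. On this side, S3 has two neighbours, Si6 and the carbon with the two rings, and you see it drawn with no formal charge. Si6 now has three hydrogens, the former H3 among them, with S3 as its fourth neighbour, and you see it drawn with no formal charge as well.

The comparison is of electronic energies in the gas phase; by reaction energy is meant the difference between the reactant and the product, each at its lowest located minimum; the geometries come from B3LYP-D3(BJ)/def2-SVP and stay the same at both levels. For this step the calculation gives a reaction energy of -45.0 kcal/mol at B3LYP-D3(BJ)/def2-SVP and of -46.9 kcal/mol at ωB97M-V/def2-TZVP; that is a shift of -1.9 kcal/mol. Over 141 counted steps of this class, the median shift is -1.7 kcal/mol and eight of ten fall between -2.5 kcal/mol and -0.9 kcal/mol; this step, one of those counted, lies inside that span. Given a further step of the class, the reaction energy at ωB97M-V/def2-TZVP is estimated as the one at B3LYP-D3(BJ)/def2-SVP less 1.7 kcal/mol, with a margin of 0.8 kcal/mol, that span's farthest reach from its median; the margin is on the shift between the two levels alone, not on how accurate either level is. On this step: -45.0 kcal/mol less 1.7 kcal/mol gives -46.7 kcal/mol; the calculation at ωB97M-V/def2-TZVP has -46.9 kcal/mol, a gap of 0.2 kcal/mol, inside the margin; the rule aside, 1.9 kcal/mol separates the value at B3LYP-D3(BJ)/def2-SVP from the value at ωB97M-V/def2-TZVP.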